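`Brc1c[c:2]([O:1][CH2:6][CH:7]=[CH2:8])[cH:10][cH:4][cH:3]1>>BrC1=C[C:2](=[O:1])[C@H:10]([CH2:8][CH:7]=[CH2:6])[CH:4]=[CH:3]1`

`CC(=O)Oc1c[c:2]([O:1][CH2:6][CH:7]=[CH2:8])[cH:10][cH:4][cH:3]1>>CC(=O)OC1=C[C:2](=[O:1])[C@H:10]([CH2:8][CH:7]=[CH2:6])[CH:4]=[CH:3]1`

The two reactions shown share their class: either one, taken from left to right as drawn, is a Claisen-type [3,3]-sigmatropic rearrangement of an allyl vinyl or allyl aryl ether, sulfide or amine.

The bromo member and the acetoxy member share the same labelled atoms and the same bond changes. On the left-hand side of each stands a benzene ring whose C2 carries O1, and O1 carries an allyl chain through C6, with C7 in the middle and C8 at the far end. On the right-hand side the ring is a six-membered ketone: O1 is the carbonyl oxygen on C2, C10 is a saturated ring carbon with one hydrogen, and the allyl chain is attached to C10 through C8.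

The new bond is C10-C8, and O1-C6 is gone. C2-O1 and C6-C7 rise to double bonds, and C7-C8 drops to a single bond. In the ring, C10-C2 and C10-C4 drop to single bonds, and C4-C3 rises to a double bond.

The one group that is changed stands on an unlabelled ring carbon: a bromine atom in the bromo member, an acetoxy group, attached through its oxygen, in the acetoxy member. On both sides, that carbon is bonded directly to C3, is separated from C2 by one unlabelled ring carbon, and lies across the ring from C10.

Right-hand side less left-hand side, taken between the reactant and the product, each at its lowest located minimum: that is either member's reaction energy; the same structures, those optimised in the gas phase, are used in both media; only the medium changes; the reaction energies stay electronic and at B3LYP-D3(BJ)/def2-SVP; two reaction energies within 1.0 kcal/mol of each other are too close to call; otherwise the more negative one is named as the lower.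

For the reaction energy in the gas phase the calculation returns 9.9 kcal/mol for the bromo member and 8.8 kcal/mol for the acetoxy member: a difference of 1.1 kcal/mol, and the acetoxy member lies lower.

In a conductor-like polarizable continuum model of toluene, 9.2 kcal/mol is computed as the reaction energy of the bromo member, 8.2 kcal/mol as that of the acetoxy member; the two differ by 1.0 kcal/mol: too close to call.

The difference, the acetoxy member's reaction energy less the bromo member's, is itself a reaction energy: that of a formal exchange, the acetoxy member's reaction run forwards and the bromo member's run backwards.

The step from the gas phase to the conductor-like model of toluene changes the reaction energy of the bromo member by -0.7 kcal/mol and that of the acetoxy member by -0.6 kcal/mol; with its sign, the difference is -1.1 kcal/mol before and -1.0 kcal/mol after the change, 0.1 kcal/mol apart.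

From 1,515 reactions of this class 1,477 pairs were formed and counted: a pair's difference changes by a median of 0.3 kcal/mol, against 0.6 kcal/mol for a reaction energy alone, both as sizes; in eight pairs out of ten the change is 0.6 kcal/mol or less; a lower member is named in the gas phase in 1,083 pairs; in the conductor-like model of toluene that member stays lower in 1,015, gives way in none, and the call is too close in 68; that count includes this pair.

For a pair of the class that was not counted, no correction is applied: the difference in the gas phase is taken over in the conductor-like model of toluene, and eight times out of ten that misses by 0.6 kcal/mol or less; of the 1,083 ranked pairs the ranking survives in 1,015; single reaction energies are shifted at least twice as much, 0.6 kcal/mol against 0.3 kcal/mol in the median; whether the continuum model is right in itself, these counts do not say.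

This pair: a change of 0.1 kcal/mol in the difference, within the 0.6 kcal/mol that covers eight pairs in ten; the ranking that can be given in the gas phase, with the acetoxy member lower, is too close to call in the conductor-like model of toluene.

How often such an estimate holds was counted on some computed cases of the class; for further cases it may hold less often.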